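The first thought on seeing `CO[C:3]([O:6][C@H:1](c1ccccc1)[CH:9]=[CH2:8])=[CH2:2]>>CO[C:3](=[O:6])[CH2:2][CH2:8]/[CH:9]=[CH:1]/c1ccccc1` is of the six-atom chain that runs C2, C3, O6, C1, C9, C8 and whose two ends are the atoms to be joined. As drawn, from left to right, this step is a Claisen-type [3,3]-sigmatropic rearrangement of an allyl vinyl or allyl aryl ether, sulfide or amine. In the reactant, C3 bears a methoxy group and a double bond to the methylene end C2, and it is tied through O6 to C1. C1 bears the phenyl group and the vinyl unit made of C9 and C8. Of the drawn changes, one bond forms and one breaks: C2-C8 forms and O6-C1 breaks. In the drawn product C3-O6 rises to a double bond, C2-C3 drops to a single bond, C1-C9 rises to a double bond and C9-C8 drops to a single bond. The product is thus a methyl ester whose chain carries a trans alkene next to the phenyl group.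

The forecaster reasoned that the lone pair of the methoxy group would push electron density toward C2 and toward the developing carbonyl at O6. It thought that this push should strongly favor the new carbonyl and should lower the barrier. The forecaster reasoned that the phenyl group on C1 would stabilize positive charge at the carbon losing the oxygen. It expected the breaking of O6-C1 to run ahead. The forecaster argued that both effects would keep C2-C8 long at the saddle point, while O6-C1 would already be considerably stretched. The forecaster judged that the transition state would be central, since bond breaking would have progressed and the new double bonds would still be forming. The forecaster concluded that the donor and benzylic stabilization should combine with the new conjugated styrene and ester carbonyl to bring the barrier down. It guessed a figure for that barrier and a figure for each of the two lengths.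

The calculation takes these questions in turn, beginning with the height of the climb. For the energies that come next, unless something else is named, barriers are counted from the reactant at its lowest located minimum and given in electronic energy, in the gas phase, at ωB97M-V/def2-TZVP//B3LYP-D3(BJ)/def2-SVP. The climb from the reactant comes out as a barrier of 22.7 kcal/mol at ωB97M-V/def2-TZVP//B3LYP-D3(BJ)/def2-SVP in the gas phase, in electronic energy, above the reactant at its lowest located minimum. The blind forecast of 23.0 kcal/mol for the barrier in electronic energy above the reactant at its lowest located minimum at ωB97M-V/def2-TZVP//B3LYP-D3(BJ)/def2-SVP in the gas phase came out 0.3 kcal/mol too high, which counts as a hit. Over the whole step the calculation yields a reaction energy of -37.7 kcal/mol at ωB97M-V/def2-TZVP//B3LYP-D3(BJ)/def2-SVP in the gas phase, in electronic energy, between the reactant and the product, each at its lowest located minimum. The path has a single stage.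

Geometry comes next. At the saddle point the six reacting atoms form a ring in the chair shape, lying roughly as in the chair form of cyclohexane and not as in its boat form. The breaking bond starts from O6-C1 at 1.44 Å at the reactant end of the path, and the saddle point has O6-C1 at 1.88 Å at the transition state. The forecast of 2.10 Å for O6-C1 came out 0.22 Å too long. The forming bond is best traced back from the product: the path ends with C2-C8 at 1.54 Å at the product end of the path, and the saddle point has C2-C8 at 2.64 Å at the transition state. The forecast of 2.35 Å for C2-C8 came out 0.29 Å too short.

How far have the bonds come at that point? Here by bond order is meant the Wiberg bond order in the IAO basis, by charge the IAO charge, at B3LYP-D3(BJ)/def2-SVP. The saddle point has a C2-C8 bond order of 0.19 at the transition state and an O6-C1 bond order of 0.46. Around the carbon next to the methoxy group, the same structure shows a C3-O6 bond order of 1.30 and a C2-C3 bond order of 1.54. On the three-carbon side it shows a C1-C9 bond order of 1.24 and a C9-C8 bond order of 1.69. Along the path C2-C8 lags behind O6-C1. At the transition state, C2-C8 is less advanced than O6-C1. The calculation assigns a synchronicity of 0.55 at the transition state. C2-C8 stands at 19% of its change in bond order at the transition state, while O6-C1 stands at 49% of its change in bond order. The two forming and breaking bonds have made 34% of their change in bond order on average. The blind forecast that the transition state would be central does not hold: the saddle point is early.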